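Let us begin with what the forecaster can see: the drawn structures and the bonds marked as changing, and no number from the calculation. We put the step on the board: `C(=O)(C)CC(NC[C@H]1CN([c:5]2ccc([cH:8][cH:1]2)C(C)=O)C(O1)=O)=O.[CH3:3]>>C1N([C:5]2C=CC(C(=O)C)=[CH:8][C@@H:1]2[CH3:3])C(O[C@H]1CNC(=O)CC(=O)C)=O`. In kind, the step is an attack of a small carbon radical on a carbon of a six-membered aromatic ring. The methyl carbon C3 bonds to the ring carbon C1, which sits between C5 and C8, and C5 carries the nitrogen of the five-membered ring. In the drawn product, C5-C1 and C1-C8 are single bonds and C1 carries the methyl group.

The forecaster reasoned that the addition would cost the ring its aromatic character and that the new bond would repay this only in part. It expected the unpaired electron of the adduct to spread over C5, C8 and the ring carbon para to C1. The forecaster thought that the nitrogen lone pair would stabilise that radical, and it reasoned that the carbamate carbonyl would hold back part of this help. The acetyl group was expected to offer only a slight inductive effect, since it would sit on a node of the spin distribution. The forecaster judged that the site would behave much like plain benzene, perhaps slightly easier. It expected an exothermic step with an early transition state, and it pictured C1-C3 as long there.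

Before we write any energy down, one convention: values are gas-phase electronic energy, measured from the separated molecules. A neural network potential named OrbMol v2 gave both geometries and energies. For the methyl radical adding to C1, the calculation gives a 7.1 kcal/mol barrier. The blind guess of 7.5 kcal/mol for the barrier lies 0.4 kcal/mol over the calculated value. For the whole step we write down a -18.3 kcal/mol reaction energy, between the isolated, relaxed molecules of both sides. At this level the new bond more than repays the lost aromatic character, so the guess of only partial repayment was wrong, though that of an exothermic step held. The path was followed from one starting conformer.

Now the geometry, with the three pictures side by side. The reactant shows C5-C1 of length 1.40 Å at the reactant end and a C1-C8 distance of 1.38 Å at the reactant end. The product has a C5-C1 length of 1.50 Å at the path's end, a C1-C8 distance of 1.50 Å at the path's product end and a C1-C3 distance of 1.54 Å at the product end of the path. The transition state has C5-C1 at 1.42 Å at the transition state, a C1-C8 distance of 1.41 Å at the saddle point and a C1-C3 distance of 2.19 Å at the saddle. The guess of 2.28 Å for C1-C3 is 0.09 Å longer than the calculated value. The potential approximates ωB97M-V/def2-TZVPD. One shift fitted to DFT on similar steps raised the energy of the separated reactants by four tenths of a kcal/mol.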